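`CCC[N+:8]([BH-:2](C)C)=[C:4](C)C`

What stays the same in both reactions: B2 carries two methyl groups and H2, C4 carries two methyl groups, and N8 is bonded to B2 and doubly bonded to C4. Formal charges are plus on N8 and minus on B2 in both reactants. With labels, the propyl member is `CCC[N+:8]([BH-:2](C)C)=[C:4](C)C>>CCC[N:8]([B:2](C)C)[CH:4](C)C` and the difluoromethyl member is `C[BH-:2](C)[N+:8](C(F)F)=[C:4](C)C>>C[B:2](C)[N:8](C(F)F)[CH:4](C)C`. Reading across either arrow, H2 moves from B2 to C4: B2-H2 breaks, H2-C4 forms, and C4-N8 drops to a single bond. Boron ends up with three bonds and no hydrogen on it.

The one change is the group on N8, propyl in one member and difluoromethyl in the other. That group takes part in no drawn bond change itself. N8 is bonded to both B2 and C4, the two atoms between which H2 travels. The varied group stands on the neighbour of both atoms.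

Things to settle for this pair: how high is each barrier, what does the swap do to the two bonds around H2 at the transition state, and where does each step end?

Energies now: the setting, unless another is named: electronic energy, ωB97M-V/def2-TZVP//B3LYP-D3(BJ)/def2-SVP, the gas phase, with a barrier measured from the reactant at its lowest located minimum. Going from the difluoromethyl member to the propyl member raises the barrier in electronic energy above the reactant at its lowest located minimum at ωB97M-V/def2-TZVP//B3LYP-D3(BJ)/def2-SVP in the gas phase by 3.9 kcal/mol, from 21.4 kcal/mol to 25.3 kcal/mol. A second pair of barriers for the notes: the barrier in electronic energy above the reactant at its lowest located minimum at B3LYP-D3(BJ)/def2-SVP in the gas phase for the propyl member, 25.4 kcal/mol, is higher than that for the difluoromethyl member, 20.7 kcal/mol.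

Next the two saddle points. The bond orders are of Wiberg's kind, in the IAO basis, at B3LYP-D3(BJ)/def2-SVP. On the path, the transition state is early in both members.

The group on N8 stands next to C4, the atom that receives H2. The bond to ask about next is H2-C4. How long is it in each member? H2-C4 at the transition state of the propyl member, 1.89 Å, is shorter than that bond at the transition state of the difluoromethyl member, 1.97 Å. Then B2-H2, on the side of the atom that H2 leaves. How long is it, and how far has each of the two bonds come? The two members are about the same in the B2-H2 distance, the share of its change in bond order that H2-C4 has made and the share of its change in bond order that B2-H2 has made, all at the transition state.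

Now the other end of the step, the products `CCCN(B(C)C)C(C)C` and `CB(C)N(C(C)C)C(F)F`. The reaction energy in electronic energy between the reactant and the product, each at its lowest located minimum at ωB97M-V/def2-TZVP//B3LYP-D3(BJ)/def2-SVP in the gas phase for the difluoromethyl member, -36.4 kcal/mol, is lower than that for the propyl member, -29.8 kcal/mol.

Does the barrier go along with the H2-C4 distance at the transition state in this pair?

In this pair the lower barrier in electronic energy above the reactant at its lowest located minimum at ωB97M-V/def2-TZVP//B3LYP-D3(BJ)/def2-SVP in the gas phase goes with the longer H2-C4 distance at the transition state.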